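`CCC[C@H:6](C(C)C)[C:2](=O)[CH:3]=[N+:8]=[N-:1]`

Next to the carbonyl carbon C2 of `CCC[C@H:6](C(C)C)[C:2](=O)[CH:3]=[N+:8]=[N-:1]` stand two carbons. On one side is C6, a stereocentre that bears a hydrogen, a propyl group and an isopropyl group. On the other side is C3, which bears one hydrogen and the diazo group: N8 is joined to C3, N1 is the end atom, and the drawing puts the formal plus charge on N8 and the formal minus charge on N1. The reaction as drawn is `CCC[C@H:6](C(C)C)[C:2](=O)[CH:3]=[N+:8]=[N-:1]>>CCC[C@H:6](C(C)C)[CH:3]=[C:2]=O.[N:8]#[N:1]`. As drawn, from left to right, this step is a Wolff rearrangement.

The starting molecule is an open-chain diazoketone, with no ring anywhere in it. One molecule goes in and two come out. The skeleton of the change runs through C6, C2 and C3, with the diazo group hanging on the end. C6-C2 breaks and C6-C3 forms, which moves C6 with its propyl group, isopropyl group and hydrogen from the carbonyl carbon over to its neighbour. In the same step C3-N8 breaks, and the two nitrogen atoms separate from the carbon chain as `[N:8]#[N:1]`, where N8-N1 rises to a triple bond. C2-C3 rises to a double bond. The new organic product is the ketene `CCC[C@@H:6]([CH:3]=[C:2]=O)C(C)C`: C3 now bears C6 and its hydrogen, and C2 bears C3 and the oxygen, with a double bond to each. The drawing gives C6 the same handedness on both sides, with C3 in the place that C2 held.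

On geometries from B3LYP-D3(BJ)/def2-SVP throughout: electronic energies in the gas phase, with barriers from the reactant at its lowest located minimum. The barrier of this step: 41.4 kcal/mol at B3LYP/def2-SVP; 41.9 kcal/mol at B3LYP-D3(BJ)/def2-SVP; the move, +0.5 kcal/mol. In its class, 97 steps computed alike, the same change comes to 0.0 kcal/mol in the median and to between -0.7 kcal/mol and +0.8 kcal/mol in eight of ten: this step lies inside that span. The class's median move, 0.0 kcal/mol, is small: what counts on a next step of this class computed alike is the allowance: the barrier at B3LYP/def2-SVP with the median added came within 0.8 kcal/mol of the barrier at B3LYP-D3(BJ)/def2-SVP in eight of ten or more of these steps. This step's own sum, 41.4 kcal/mol, misses its barrier at B3LYP-D3(BJ)/def2-SVP by 0.5 kcal/mol: within the allowance. On the same geometries the more reliable ωB97M-V/def2-TZVP gives this step a barrier of 31.6 kcal/mol.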